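What could be seen before any calculation, and what could not? The forecaster had the drawn structures, the list of bonds that change, and nothing numerical. The reaction is `C/C(O)=C(/C)[N:2]=[C:8]=O.[H][H]>>C/C(O)=C(/C)[NH:2][CH:8]=O`. On the drawing, Ha-Hb breaks, N2-Ha forms and C8-Hb forms. The nitrogen carries a vinyl group with a hydroxyl group and two methyl groups. Hidden from the forecaster were every length, every bond order and every energy.

From the structures one would expect a four-centre addition in which the hydrogen molecule is polarised. The forecaster pictured Ha moving to the nitrogen as a proton-like hydrogen, and it pictured Hb going to the cumulene carbon as a hydride-like one. The forecaster argued that overlap in such a ring should be poor, so that the hydrogen molecule would have to stretch before either new bond develops. The forecaster concluded that the uncatalysed addition would be costly. The forecaster thought the vinyl group would push electron density onto N2 and would ease the climb slightly. The forecaster assumed the hydroxyl group would be too remote to take part in the ring. The forecaster expected the bond to nitrogen to be the more developed of the two new bonds, and it guessed its length accordingly. The saddle point was expected to sit between reactant and product without leaning either way.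

Now the calculation. What has to be known at the outset is who is who: partner A is `[H][H]`, which bears Hb and Ha, and partner B is `C/C(O)=C(/C)[N:2]=[C:8]=O`, which bears N2 and C8. The reacting atoms form a ring of four atoms at the saddle point. Is it a genuine saddle point for this motion? The optimised structure has a single imaginary frequency of 1835i cm-1. And how many stages are there to look for? Along the reaction coordinate, the path has a single stage.

The next thing to know is where the hydrogens sit. How long is the new bond to carbon at the saddle point? The geometry shows C8-Hb at 1.51 Å at the transition state, on the way to C8-Hb at 1.12 Å at the product end of the path. On that distance, the blind forecast of 1.55 Å for C8-Hb at the transition state came out 0.04 Å too long, which counts as a hit. What about the bond to nitrogen? Here the structure has N2-Ha at 1.42 Å, against N2-Ha at 1.02 Å at the product end of the path. The blind forecast of 1.35 Å for N2-Ha at the transition state came out 0.07 Å too short, which counts as a hit. The hydrogen molecule itself starts with Ha-Hb at 0.76 Å at the reactant end of the path and reaches Ha-Hb at 1.00 Å at the transition state.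

Lengths alone do not tell how much bonding there is. A convention is needed before that question can be put: charges are IAO charges and bond orders are Wiberg bond orders in the IAO basis, at B3LYP-D3(BJ)/def2-SVP. With it, the bond order of C8-Hb at the transition state, 0.37, and that of N2-Ha, 0.32, are about the same. The computed structure also has Ha-Hb with a bond order of 0.37 at the transition state. In terms of progress, Ha-Hb has covered 63% of the way to its product bond order, while C8-Hb has covered 42% of the way to its product bond order and N2-Ha has covered 36% of the way to its product bond order. The forecaster's guess that the bond to nitrogen would be the more developed new bond does not hold on this measure of progress. What does that come to over the three bonds? The answer is that on average the three forming and breaking bonds stand at 47% of their change in bond order. As to the place of the saddle point on the path, the blind forecast that the transition state would be central holds: the transition state is central.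

Where does the charge go? The hydrogen bound for nitrogen carries -0.02 e on Ha at the reactant end of the path and 0.22 e on Ha at the transition state. Its neighbour carries 0.01 e on Hb at the reactant end of the path and -0.09 e on Hb at the transition state.

Only now does the question of height come up, and it needs a convention of its own: barriers are counted from the separated molecules; unless something else is named they are given in electronic energy, in the gas phase, at M06-2X/def2-TZVP//B3LYP-D3(BJ)/def2-SVP. What does it cost to bring each molecule into its saddle-point shape? For the two partners, the electronic distortion energy of partner B at B3LYP-D3(BJ)/def2-SVP in the gas phase, 33.4 kcal/mol, is larger than that of partner A, 14.6 kcal/mol. What do the distorted partners contribute on meeting? The analysis yields an electronic interaction energy of 9.3 kcal/mol between the two distorted partners at the transition state at B3LYP-D3(BJ)/def2-SVP in the gas phase. How far does the height depend on the functional? One check is a barrier in electronic energy above the separated molecules at B3LYP-D3(BJ)/def2-SVP in the gas phase that comes to 57.4 kcal/mol. A second is a barrier in electronic energy above the separated molecules at ωB97M-V/def2-TZVP//B3LYP-D3(BJ)/def2-SVP in the gas phase that comes to 58.9 kcal/mol. The value to be judged is a barrier in electronic energy above the separated molecules at M06-2X/def2-TZVP//B3LYP-D3(BJ)/def2-SVP in the gas phase that comes to 62.0 kcal/mol. Against it, the blind forecast of 48.0 kcal/mol for the barrier in electronic energy above the separated molecules at M06-2X/def2-TZVP//B3LYP-D3(BJ)/def2-SVP in the gas phase came out 14.0 kcal/mol too low.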